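Look at `COC(=O)CC1(CC(=O)OC)C[C:5](=[O+:9][O-:4])C1>>COC(=O)CC1(CC(=O)OC)C[C:5]2(C1)[O:9][O:4]2` and ask which bonds have to be made and broken: C5-O4 forms, and C5-O9 drops to a single bond. As drawn, from left to right, this step is a closure of a carbonyl oxide to a dioxirane. What do you have on the left? The frame is a four-membered ring of carbons. One ring carbon carries two arms, each a methylene group bearing a methyl ester group. The ring carbon opposite it is C5, with a ring methylene carbon on either side. C5 carries a double bond to O9, and O9 carries a single bond to O4, a terminal oxygen with no further partner. Where are the formal charges? The plus stands on O9 and the minus on O4. Does any bond break outright? None does on the drawing: the change is one new bond and one bond order. What do you have on the right? The product is the dioxirane, and it holds a new three-membered ring. Its members are C5, O9 and O4. That ring closes between O4 and C5, the two ends of the three-atom chain of the left side. C5 now has four single bonds, two to the ring methylene carbons and two to the oxygens, and it stands in both rings. And the oxygens? O9 and O4 are formally uncharged in the product, and each has two single bonds.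

Electronic energies in the gas phase are used throughout; the two levels differ in how the energy is computed, not in the structures: the geometries are those of B3LYP-D3(BJ)/def2-SVP; each reaction energy is taken between the reactant and the product, each at its lowest located minimum. At B3LYP-D3(BJ)/def2-SVP this step's reaction energy is -21.2 kcal/mol; at ωB97M-V/def2-TZVP it is -25.0 kcal/mol: a shift of -3.8 kcal/mol. For this class (32 counted steps), the median shift is -4.6 kcal/mol, with eight of ten between -5.9 kcal/mol and -3.8 kcal/mol; this step is not among those counted; it lies at the upper end of that span. For a further step of this class, its reaction energy at B3LYP-D3(BJ)/def2-SVP less 4.6 kcal/mol stands for the one at ωB97M-V/def2-TZVP; 1.3 kcal/mol is the margin, that span's farthest reach from its median; that margin is on the change of level alone. Worked on this step, -21.2 kcal/mol less 4.6 kcal/mol makes -25.8 kcal/mol; at ωB97M-V/def2-TZVP the calculation gives -25.0 kcal/mol, 0.8 kcal/mol away, inside the margin; the rule aside, 3.8 kcal/mol separates the value at B3LYP-D3(BJ)/def2-SVP from the value at ωB97M-V/def2-TZVP.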